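`CC(C)/[CH:5]=[S+:6]/[O-:2].C1CC1[CH:9]=[CH2:4]>>CC(C)[C@@H:5]1[S:6][O:2][C@H:9](C2CC2)[CH2:4]1`

`CC(C)/[CH:5]=[S+:6]/[O-:2].CCC[CH:9]=[CH2:4]>>CCC[C@@H:9]1[O:2][S:6][C@H:5](C(C)C)[CH2:4]1`

The two reactions shown share their class: either one, taken from left to right as drawn, is a 1,3-dipolar cycloaddition of a sulfine (a thiocarbonyl oxide) to an alkene.

One group is changed between the two reactions: the cyclopropyl member has a cyclopropyl group on its alkene, and the propyl member has a straight propyl chain. On the left-hand side of each reaction stand two separate molecules. One is the sulfine, with the chain C5, S6, O2: C5 carries an isopropyl group and a hydrogen and is double-bonded to S6, S6 has a formal positive charge, and O2 has a formal negative charge. The other is the alkene, with C9 double-bonded to the methylene end C4. On the right-hand side of each reaction stands one neutral molecule, a five-membered ring of C5, S6, O2, C9 and C4 in that order. It has two bonds that the left-hand side lacks: C5-C4 forms and O2-C9 forms. C5-S6 drops to a single bond, and C4-C9 drops to a single bond. The formal charges on S6 and O2 are gone. The changed group is on C9 on both sides, directly on an atom whose bonds change.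

Only the level changes; the reaction energies stay electronic and in the gas phase; the four numbers rest on the structures optimised at B3LYP-D3(BJ)/def2-SVP; right-hand side less left-hand side, taken between the separate, relaxed molecules of the two sides: that is either member's reaction energy; which member has the lower, that is the more negative, reaction energy is said only for differences above 1.0 kcal/mol.

The cyclopropyl member has a reaction energy of -38.0 kcal/mol at B3LYP/def2-SVP, the propyl member one of -40.4 kcal/mol: a difference of 2.4 kcal/mol, and the propyl member lies lower.

At B3LYP-D3(BJ)/def2-SVP the reaction energy of the cyclopropyl member is -45.9 kcal/mol and that of the propyl member -47.3 kcal/mol; the two differ by 1.4 kcal/mol, with the propyl member the lower.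

On paper, the propyl member's reaction forwards and the cyclopropyl member's backwards add up to an exchange, whose energy is the propyl member's reaction energy less the cyclopropyl member's.

The cyclopropyl member's reaction energy shifts by -7.9 kcal/mol between B3LYP/def2-SVP and B3LYP-D3(BJ)/def2-SVP; the propyl member's shifts by -6.9 kcal/mol: the difference goes from -2.4 kcal/mol to -1.4 kcal/mol, a change of 1.0 kcal/mol.

In this class, where 480 pairs of 376 reactions are counted, 0.5 kcal/mol is the median size of a difference's change, 9.4 kcal/mol that of a reaction energy's shift; in eight pairs out of ten the change is 1.2 kcal/mol or less; a lower member can be named at B3LYP/def2-SVP in 372 pairs: at B3LYP-D3(BJ)/def2-SVP the same member is lower in 347, the other in none, and the call is too close in 25; this pair was itself counted.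

For one more pair from the class, take the difference as it stands at B3LYP/def2-SVP and use that value at B3LYP-D3(BJ)/def2-SVP: eight pairs out of ten stay within 1.2 kcal/mol; the lower member stays the lower in 347 of 372 pairs that can be ranked; one reaction energy alone shifts by 9.4 kcal/mol in the median, at least double the 0.5 kcal/mol of a difference; what is measured is the change of level, not the error of either level.

Carried over unchanged, this pair's difference would be off by 1.0 kcal/mol, within the 1.2 kcal/mol allowed; the ranking is the same both times: the propyl member lies lower at B3LYP/def2-SVP and at B3LYP-D3(BJ)/def2-SVP.

How often such an estimate holds was counted on some computed cases of the class; for further cases it may hold less often.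

A basis as small as def2-SVP describes oxidised sulfur poorly. With the geometries unchanged, a better level, ωB97M-V/def2-TZVP, gives reaction energies of -37.3 kcal/mol for the cyclopropyl member and -38.9 kcal/mol for the propyl member.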